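Start with what hangs on the reacting atoms in `CS/[CH:5]=[CH:8]/[CH:9]=[CH2:1].Fc1cccc([CH:6]=[O:4])c1>>CS[C@@H:5]1[CH:8]=[CH:9][CH2:1][C@H:6](c2cccc(F)c2)[O:4]1`. C5 carries a methylthio group and sits at one end of the chain C5, C8, C9, C1, while C1 at the other end is a bare methylene. C6, the aldehyde carbon, carries a benzene ring whose fluorine stands meta to C6, and O4 is its carbonyl oxygen.

As drawn, from left to right, this step is a hetero-Diels-Alder reaction of a diene with a heterodienophile.

The new bonds C1-C6 and C5-O4 close a six-membered ring containing oxygen. C9-C8 rises to a double bond, while C1-C9, C8-C5 and C6-O4 each drop to a single bond.

The forecaster reasoned that the strong and polar carbonyl pi bond made an aldehyde a poor partner with no Lewis acid present. It expected the sulfur lone pair to push electron density along the diene and to bring the barrier somewhat below that of plain butadiene with an aldehyde. For the overall energy, the forecaster reasoned that two pi bonds turning into two sigma bonds should release energy. It expected less release than in an all-carbon ring closure, since the strong carbonyl pi bond would be spent and the conjugation of the aldehyde with its ring and of the diene with sulfur would be lost.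

Now the calculation. Unless something else is named, an energy here is an electronic energy at ωB97M-V/def2-TZVP on geometries from B3LYP-D3(BJ)/def2-SVP in the gas phase and a barrier is counted from the separated molecules. The endo saddle point, its reacting atoms in a ring of six, has a barrier that comes to 19.6 kcal/mol above the separated molecules, in electronic energy at ωB97M-V/def2-TZVP//B3LYP-D3(BJ)/def2-SVP in the gas phase. As to the height of this climb, the blind forecast of 24.0 kcal/mol for the barrier in electronic energy above the separated molecules at ωB97M-V/def2-TZVP//B3LYP-D3(BJ)/def2-SVP in the gas phase proved 4.4 kcal/mol too high.

Zero-point energy comes next and leaves a barrier that comes to 21.5 kcal/mol above the separated molecules, in electronic energy with zero-point energy at ωB97M-V/def2-TZVP//B3LYP-D3(BJ)/def2-SVP in the gas phase. The enthalpy of activation is the heat that the separated molecules must take up to reach the saddle point, with vibrations and thermal motion counted in. Here the calculation arrives at a barrier that comes to 20.5 kcal/mol above the separated molecules, in enthalpy at ωB97M-V/def2-TZVP//B3LYP-D3(BJ)/def2-SVP in the gas phase. The barrier, counted from the separated molecules, moves by 0.9 kcal/mol when enthalpy takes the place of electronic energy at B3LYP-D3(BJ)/def2-SVP in the gas phase: the two values count as about the same.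

The harmonic free energy tells another story, with a barrier that comes to 35.6 kcal/mol above the separated molecules, in free energy (harmonic, 1 atm) at ωB97M-V/def2-TZVP//B3LYP-D3(BJ)/def2-SVP in the gas phase. The barrier, counted from the separated molecules, rises by 16.0 kcal/mol when free energy (harmonic, 1 atm) takes the place of electronic energy at B3LYP-D3(BJ)/def2-SVP in the gas phase. Treating the low modes after Grimme yields a barrier that comes to 36.3 kcal/mol above the separated molecules, in free energy (low modes after Grimme, 1 atm) at ωB97M-V/def2-TZVP//B3LYP-D3(BJ)/def2-SVP in the gas phase. A change of standard state leaves a barrier that comes to 33.7 kcal/mol above the separated molecules, in free energy (harmonic, 1 M) at ωB97M-V/def2-TZVP//B3LYP-D3(BJ)/def2-SVP in the gas phase. With the low modes after Grimme, the same change leaves a barrier that comes to 34.4 kcal/mol above the separated molecules, in free energy (low modes after Grimme, 1 M) at ωB97M-V/def2-TZVP//B3LYP-D3(BJ)/def2-SVP in the gas phase.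

The path ends at a -16.0 kcal/mol reaction energy between the minima at the two ends of the path, in electronic energy at ωB97M-V/def2-TZVP//B3LYP-D3(BJ)/def2-SVP in the gas phase. A second reading gives a -12.2 kcal/mol reaction energy between the minima at the two ends of the path, in electronic energy at B3LYP-D3(BJ)/def2-SVP in the gas phase. The separate molecules show a -25.0 kcal/mol reaction energy between the separate, relaxed molecules of the two sides, in electronic energy at ωB97M-V/def2-TZVP//B3LYP-D3(BJ)/def2-SVP in the gas phase. The blind forecast of -17.0 kcal/mol for the reaction energy in electronic energy between the separate, relaxed molecules of the two sides at ωB97M-V/def2-TZVP//B3LYP-D3(BJ)/def2-SVP in the gas phase proved 8.0 kcal/mol too high.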